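`C/[C:4]([CH:3]=[CH2:2])=[C:5](/C)N`

Let me work through this pair slowly. I begin with what stays the same in both reactions. There is a chain of four reacting carbons, C2, C3, C4 and C5. C2 is a terminal methylene end. C3 bears one hydrogen. C4 bears a methyl group. C5 bears the amino group. The chain closes on itself. C5-C2 forms, and that gives a ring of four atoms. C5-C4 drops to a single bond. C4-C3 rises to a double bond. C3-C2 drops to a single bond. One step, one molecule, no partner.

Now the one change. It sits on C5, an atom that takes on the new bond. In the methyl member, `C/[C:4]([CH:3]=[CH2:2])=[C:5](/C)N>>C[C:4]1=[CH:3][CH2:2][C:5]1(C)N`, C5 carries a methyl group beside the amino group. In the hydrogen member, `C/[C:4]([CH:3]=[CH2:2])=[CH:5]\N>>C[C:4]1=[CH:3][CH2:2][C@@H:5]1N`, that place holds a hydrogen. Nothing else differs.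

What is open? How high is each barrier? How long is the new bond at each saddle point? What charge sits on the two ring-closing carbons? Where does each step end?

I need an energy, and I fix the convention once: the level is ωB97M-V/def2-TZVP//B3LYP-D3(BJ)/def2-SVP in the gas phase and the energies are given in electronic energy, unless something else is named; a barrier is counted from the minimum at the reactant end of the path. The calculation gives the effect of the swap directly: going from the hydrogen member to the methyl member raises the barrier in electronic energy above the minimum at the reactant end of the path at ωB97M-V/def2-TZVP//B3LYP-D3(BJ)/def2-SVP in the gas phase by 2.0 kcal/mol, from 35.9 kcal/mol to 37.9 kcal/mol.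

Next I look at each transition state. The varied group stands on C5. The bond I ask about is the one C5 makes to C2. How long is it in each member? By the calculation, C5-C2 at the transition state of the hydrogen member, 2.14 Å, is shorter than that bond at the transition state of the methyl member, 2.20 Å.

Then the charges. A word on definitions: charges are IAO charges and bond orders are Wiberg bond orders in the IAO basis, at B3LYP-D3(BJ)/def2-SVP. I take C5 itself, the carbon that holds the varied group. The calculation finds that the charge on C5 at the transition state of the methyl member, 0.16 e, is more positive than that at the transition state of the hydrogen member, 0.00 e. Then the other end of the new bond, the methylene carbon C2, three atoms along the chain from the change. There the calculation finds that the charge on C2 at the transition state of the hydrogen member, -0.35 e, and that at the transition state of the methyl member, -0.36 e, are about the same.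

Where along the path does the saddle point lie? According to the calculation, the transition state is central in both members.

One thing is left, the end of the step. Each product is a cyclobutene with the amino group on the ring carbon C5. How do the two ends of the path compare in energy? The calculation answers that the reaction energy in electronic energy between the minima at the two ends of the path at ωB97M-V/def2-TZVP//B3LYP-D3(BJ)/def2-SVP in the gas phase for the hydrogen member, 8.5 kcal/mol, is higher than that for the methyl member, 6.9 kcal/mol.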